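`C1CC(/[CH:7]=[S+:5]/[O-:3])C1.CC(=O)[C:4]#[CH:8]`

On C7 of `[O-:3]/[S+:5]=[CH:7]/C1CCC1` sit a hydrogen and a cyclobutyl ring, attached through one of its ring carbons. C7 is doubly bonded to S5, and S5 carries O3, with a formal positive charge on S5 and a formal negative charge on O3. The double bond is drawn with the cyclobutyl ring trans to O3, which places the hydrogen on C7 cis to O3. The second molecule, `[CH:8]#[C:4]C(C)=O`, is a terminal alkyne: C8 holds a hydrogen, and C4 holds an acetyl group, whose carbonyl carbon is bonded directly to C4. The reacting atoms are thus C7, S5 and O3 of the one molecule and C4 and C8 of the other. In one step, C7-C8 forms between the carbon bearing the cyclobutyl ring and the hydrogen-bearing end of the alkyne, and O3-C4 forms between the oxygen and the acetyl-bearing alkyne carbon. In the same step, C7-S5 drops to a single bond and C8-C4 drops to a double bond. At the transition state the reacting atoms form a ring of five atoms. The product, `CC(=O)[C:4]1=[CH:8][C@@H:7](C2CCC2)[S:5][O:3]1`, is a neutral five-membered ring of one oxygen, one sulfur and three carbons. Its ring runs from O3 through S5, C7, C8 and C4 back to O3, and the formal charges of the starting molecule are gone. The acetyl group stays on C4, which is now bonded to O3 and doubly bonded to C8. C8 keeps its hydrogen. The cyclobutyl ring and the hydrogen stay on C7, now a stereocentre bonded to S5 and C8 and drawn with one configuration.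
44 reactions that we have computed ourselves make up a card of this reaction's class: each, as drawn, a 1,3-dipolar cycloaddition of a sulfine (a thiocarbonyl oxide) to an alkyne, each with a path that joins its two ends; all of them are computed here along the path that bonds the substituted carbon of the alkyne to the oxygen end of the dipole, and vary in the group trans to the oxygen on the thiocarbonyl S-oxide's hydrogen-bearing carbon and in the group on the triple bond. The level is ωB97M-V/def2-TZVP//B3LYP-D3(BJ)/def2-SVP in the gas phase, the energies are electronic, and a barrier counts from the separated molecules. From 15.9 kcal/mol to 20.4 kcal/mol run the middle eight tenths of the card's barriers; the median of all is 17.9 kcal/mol. Tried on its own members, each left out in turn, the median of the others misses the calculated barrier by 1.3 kcal/mol on the mean; 75% of these estimates lie within two kcal/mol. This reaction's own estimate, made without it, is 18.0 kcal/mol. The barrier from the calculation itself is 17.9 kcal/mol. That lies inside the span of the card's middle eight tenths. The estimate missed by 0.1 kcal/mol, too high; that is smaller than the card's mean error of 1.3 kcal/mol. At the saddle point, for C7-C8 the card's middle eight tenths run from 2.06 Å to 2.24 Å, the card's estimate is 2.10 Å, the calculated length 2.08 Å; for O3-C4 the card's middle eight tenths run from 2.13 Å to 2.42 Å, the card's estimate is 2.35 Å, the calculated length 2.39 Å. As judged by how far its bonds have changed, the saddle point is early.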